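Let us put the step on the board as drawn: `c1([nH]c(n(C)c(CC(COC(C)=O)(COC(=O)C)[OH:3])c1C)=O)=O.Cn1cc[n+:4](c1)[C:2](=O)C.[O-:6][C:5](=O)C(C)C>>CC(=O)OCC(COC(C)=O)([O:3][C:2](=O)C)Cc1c(c([nH]c(=O)n1C)=O)C.[C:5](C(C)C)(=O)[OH:6].[n:4]1cn(C)cc1`. O3 and H3 make up the hydroxyl group of the substrate. The carbon that bears O3 also carries two acetoxymethyl arms and a methylene group attached to the substituted ring. Now C2, the acetyl carbon of the acetyl methylimidazolium. It carries a methyl group and a carbonyl oxygen, and it is bonded to N4, the ring nitrogen with the formal positive charge. On the third partner, the isobutyrate, O6 is a carboxylate oxygen on C5, with the formal negative charge. We mark the changes: O3-C2 forms and H3-O6 forms, while C2-N4 breaks and O3-H3 breaks. In kind, the step is an acyl transfer from an acyl imidazolium ion to an alcohol, with a carboxylate taking the proton.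

What can be expected from the drawing? The forecaster saw the drawings, the bonds that change, the method and the questions, and no number. The forecaster reasoned that the acyl group should be a very reactive donor, since its leaving group would be a neutral ring. It argued that charge neutralization should give a strong driving force and keep the barrier down. The forecaster expected the ion pair to be strongly bound by electrostatic attraction, so the step would have to pay to disturb it. The forecaster also expected the groups around the tertiary alcohol to hinder the approach to C2. The forecaster reasoned that an alkoxide would be far more basic than a carboxylate, so the proton should stop short of full transfer until the new bond was well developed. It pictured O3-C2 as partly formed and clearly longer than a finished ester single bond. The forecaster expected O3-H3 to be stretched, with H3 closer to O3 than to O6, or nearly shared.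

Now the geometry. Two reference lengths go on the board: C2-N4 measuring 1.47 Å at the reactant end of the path and O3-H3 measuring 1.01 Å at the path's start. For the bonds that form, we write down O3-C2 measuring 1.37 Å at the path's product end and H3-O6 measuring 0.98 Å at the product end of the path. Between those columns stands the saddle point, with lengths of 1.80 Å for O3-C2 and 1.01 Å for H3-O6 and 1.54 Å for C2-N4 and 1.65 Å for O3-H3 in the transition state. The bond to the acetyl carbon comes next: the guess of 1.75 Å for O3-C2 proved 0.05 Å too short. The guess of 1.15 Å for O3-H3 turned out 0.50 Å too short.

GFN2-xTB gave the Wiberg bond orders. At the acetyl carbon we read O3-C2 with a bond order of 0.48 at the saddle point and C2-N4 with a bond order of 0.78. Around H3 we read O3-H3 with a bond order of 0.09 and H3-O6 with a bond order of 0.74. The carboxylate shows C5-O6 with a bond order of 1.21.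

Now the energy. The source of energies and structures is the neural network potential OrbMol v2. The potential imitates ωB97M-V with def2-TZVPD. A small network taught on similar steps at the potential's target DFT level corrected each electronic energy. Gas-phase electronic energy is meant, counted from the minimum on the reactant side; at the reactant end the molecules form a single complex. The step asks for an activation barrier of 11.2 kcal/mol. The blind guess of 12.0 kcal/mol for the barrier turned out 0.8 kcal/mol too high. The last entry on the board is a reaction energy that comes to -10.7 kcal/mol from the first minimum to the last, with the products together as one complex. The start is one located arrangement of the partners, in one conformer, which need not be the lowest. The electronic energies hold no zero-point energy, while a hydrogen moves in this step. At the end of this path the imidazole has left the carbon; a shallow tetrahedral adduct on the way is not ruled out at the reference level.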